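The reaction `c1ccc([CH:8]=[N+:1]=[N-:6])cc1.C[C:3]1=[CH:5]C(=O)OC1=O>>C[C@@:3]12C(=O)OC(=O)[C@@H:5]1[C@H:8](c1ccccc1)[N:1]=[N:6]2` joins two partners whose reacting atoms carry different groups. On the left, C8 of the diazo compound bears a phenyl group and one hydrogen and is bonded to N1, which is bonded in turn to the terminal atom N6. As drawn, N1 has a formal positive charge and N6 a formal negative charge, and the chain C8, N1, N6 runs through two double bonds. The other partner is a cyclic anhydride, a five-membered ring of four carbon atoms and one oxygen atom, in which two carbonyl groups are joined through the ring oxygen. Its carbon-carbon double bond, C5-C3, lies in that ring between the two carbonyl carbons. C3 bears a methyl group and C5 a hydrogen atom, and each of them is bonded to one carbonyl carbon. The two ends of the double bond differ in one substituent.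

The step drawn here, read from left to right, is a 1,3-dipolar cycloaddition of a diazo compound to an alkene.

Two new bonds connect the partners. C8-C5 forms between the phenyl-bearing carbon of the diazo compound and the hydrogen-bearing alkene carbon. N6-C3 forms between the terminal nitrogen and the methyl-bearing alkene carbon. In the same step C8-N1 drops to a single bond, and C5-C3 drops to a single bond. N6-N1 is drawn as a double bond on both sides of the arrow, and the formal charges on N1 and N6 are gone in the product. No bond is drawn as broken outright: every atom of both partners stays in the one product molecule. In that product C3 has four neighbours: the methyl group, a carbonyl carbon, C5 and N6. C5 carries its hydrogen, the other carbonyl carbon, C3 and C8. C8 carries its hydrogen, the phenyl group, C5 and N1. A new ring runs from C3 through C5, C8, N1 and N6 back to C3, and it shares the C5-C3 bond with the anhydride ring, whose carbonyl groups and ring oxygen remain in place. C3, C5 and C8 are drawn as stereocentres in the product. At the saddle point the reacting atoms C8, N1, N6, C3 and C5 form a ring of five atoms.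

How far a bond has come means the share that it has made of its change in Wiberg bond order between the path's two ends; energies are electronic, at B3LYP-D3(BJ)/def2-SVP, in the gas phase, counted from the complex of the two partners. The step has a barrier of 13.6 kcal/mol and a reaction energy of -15.1 kcal/mol. At the saddle point C8-C5 measures 2.19 Å (bond order 0.37) and N6-C3 measures 2.19 Å (bond order 0.32). The 657 steps of its class, computed alike, have a median of 34% for how far the two forming bonds have come at the saddle point, and eight of ten lie between 27% and 39%; here it is 36% on the mean: this step lies inside that span. Halved at the median of their reaction energies, -23.3 kcal/mol, these steps show a median of 32% at the saddle points of the more downhill half and of 37% in the other half: in this class the bonds have come less far at the saddle points of the more downhill steps; this step is of the less downhill half. Beside two other classes computed alike, from the most downhill on, each with its median reaction energy and the median of how far the bonds have come at its saddle points: 3,848 steps of the kind a Diels-Alder reaction: -34.9 kcal/mol, 35%; this step's own class, 657 steps: -23.3 kcal/mol, 34%; 152 steps of the kind a [1,5]-sigmatropic shift of a silyl group around a cyclopentadiene ring: +1.4 kcal/mol, 51%. In this step's class the bonds have come within 7 points of the class's median in eight of ten or more of the steps: so much to allow for on a next step of the class; less far the more downhill that next step is. For steps of this kind the more reliable ωB97M-V/def2-TZVP puts the reaction energy about 8 kcal/mol lower than B3LYP-D3(BJ)/def2-SVP does, which would make it about -23 kcal/mol for this step. At ωB97M-V/def2-TZVP the median reaction energy for this step's class would be about -31 kcal/mol in place of -23.3 kcal/mol.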